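`C[C:7]1=[CH:8][C@H:1](c2ccccc2)[S:4](=O)(=O)[CH2:3]1`

In every member of this series, two bonds have to break, C1-S4 and C3-S4. Both belong to the five-membered ring of the reactant, whose atoms run C1, S4, C3, C7, C8 and back to C1. The carbon skeleton of that ring then changes its pattern of double bonds: C1-C8 rises to a double bond, C7-C3 rises to a double bond, and C8-C7 drops to a single bond. S4 leaves with its two oxygens as sulfur dioxide, `O=S=O`, and the four ring carbons stay behind as an open chain with two double bonds. Written out for the methyl member, the change is `C[C:7]1=[CH:8][C@H:1](c2ccccc2)[S:4](=O)(=O)[CH2:3]1>>C[C:7](/[CH:8]=[CH:1]\c1ccccc1)=[CH2:3].O=[S:4]=O`.

S4 is held to two unlike carbons: C1 bears a hydrogen and the phenyl group, and C3 bears two hydrogens. The phenyl group stands on C1 in all four reactants, and C3 becomes a methylene end of the chain. What varies is the group on C7. That carbon forms the ring double bond with C8 and is also bonded to C3, and C3 in turn is bonded to S4. The group therefore stands on a carbon that takes part in the change, two bonds from S4 along one side of the ring, while C8 lies between C7 and C1 on the other side. The group stays on C7 in the product, as in `C=C(/C=C\c1ccccc1)COC` for the methoxymethyl member.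

The four reactants are `O=C([C:7]1=[CH:8][C@H:1](c2ccccc2)[S:4](=O)(=O)[CH2:3]1)C(F)(F)F` for the trifluoroacetyl member, `COC(=O)O[C:7]1=[CH:8][C@@H:1](c2ccccc2)[S:4](=O)(=O)[CH2:3]1` for the methoxycarbonyloxy member, `COC[C:7]1=[CH:8][C@H:1](c2ccccc2)[S:4](=O)(=O)[CH2:3]1` for the methoxymethyl member and `C[C:7]1=[CH:8][C@H:1](c2ccccc2)[S:4](=O)(=O)[CH2:3]1` for the methyl member. As drawn, they fall into two pairs. The trifluoroacetyl and methoxycarbonyloxy groups each hold a carbonyl group. In the first of these the carbonyl carbon is bonded directly to C7, and in the second an oxygen stands between C7 and the carbonyl carbon. The methoxymethyl and methyl groups hold no carbonyl group, and each is bonded to C7 through a saturated carbon, which in the methoxymethyl group also carries an oxygen.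

How high is the climb to the transition state, and how much does the group on C7 move it? Unless something else is named, an energy here is an electronic energy at ωB97M-V/def2-TZVP on geometries from B3LYP-D3(BJ)/def2-SVP in the gas phase, and a barrier is counted from the reactant at its lowest located minimum. Inside the pair with a carbonyl group, the barrier in electronic energy above the reactant at its lowest located minimum at ωB97M-V/def2-TZVP//B3LYP-D3(BJ)/def2-SVP in the gas phase for the methoxycarbonyloxy member, 34.0 kcal/mol, is lower than that for the trifluoroacetyl member, 35.4 kcal/mol. In the other pair, the barrier in electronic energy above the reactant at its lowest located minimum at ωB97M-V/def2-TZVP//B3LYP-D3(BJ)/def2-SVP in the gas phase for the methoxymethyl member, 34.7 kcal/mol, and that for the methyl member, 35.5 kcal/mol, are about the same. All four barriers lie inside a range of 1.5 kcal/mol between the lowest and the highest value of the barrier in electronic energy above the reactant at its lowest located minimum at ωB97M-V/def2-TZVP//B3LYP-D3(BJ)/def2-SVP in the gas phase in the series. For the energies of the geometry optimisation itself, the same measure is a range of 1.2 kcal/mol between the lowest and the highest value of the barrier in electronic energy above the reactant at its lowest located minimum at B3LYP-D3(BJ)/def2-SVP in the gas phase in the series.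

Which other quantity changes from member to member along with the barrier? The first candidate is the energy of the whole change, from the reactant to the separated chain and sulfur dioxide. In rising order of the reaction energy in electronic energy between the separate, relaxed molecules of the two sides at ωB97M-V/def2-TZVP//B3LYP-D3(BJ)/def2-SVP in the gas phase: the methoxycarbonyloxy member, 16.8 kcal/mol; the trifluoroacetyl member, 19.0 kcal/mol; the methyl member, 20.7 kcal/mol, and the methoxymethyl member, 21.2 kcal/mol, about the same.

The next questions concern the transition state itself, and bond orders are the measure there: by bond order is meant the Wiberg bond order in the IAO basis, at B3LYP-D3(BJ)/def2-SVP. Where does the transition state stand on the way from reactant to products? The transition state is central in all four members. How far have the two bonds to S4 come as a pair? The two breaking bonds have made 58% of their change in bond order on average at the transition state of the trifluoroacetyl member, and the two breaking bonds have made 58% of their change in bond order on average at the transition state of the methoxycarbonyloxy member. In the pair without a carbonyl group, the two breaking bonds have made 56% of their change in bond order on average at the transition state of the methoxymethyl member, and the two breaking bonds have made 57% of their change in bond order on average at the transition state of the methyl member.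

Do C1 and C3 part from S4 at one pace? C1-S4 has made 71% of its change in bond order at the transition state of the trifluoroacetyl member, and C3-S4 has made 46% of its change in bond order. At the transition state of the trifluoroacetyl member, C3-S4 is less advanced than C1-S4. Turning to the methyl member, C1-S4 has made 69% of its change in bond order at the transition state of the methyl member, and C3-S4 has made 45% of its change in bond order. At the transition state of the methyl member, C3-S4 is less advanced than C1-S4. For the methoxycarbonyloxy member, C1-S4 has made 67% of its change in bond order at the transition state of the methoxycarbonyloxy member, and C3-S4 has made 48% of its change in bond order. For the methoxymethyl member, C1-S4 has made 66% of its change in bond order at the transition state of the methoxymethyl member, and C3-S4 has made 46% of its change in bond order.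

How evenly do all the changing bonds move at the transition state? The calculation puts a synchronicity of 0.79 at the transition state of the trifluoroacetyl member beside a synchronicity of 0.79 at the transition state of the methyl member. The remaining two members have a synchronicity of 0.83 at the transition state of the methoxymethyl member and a synchronicity of 0.83 at the transition state of the methoxycarbonyloxy member.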